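A: Which bonds change in this step? `[Cu:6]<-1([B:4]2[O:3]C(C(C)(O2)C)(C)C)(<-[CH:5](=[CH2:7]1)C[NH:1]C(N1N=C(c2ccccc2)C[C@@H]1c1ccc(cc1)F)=S)<-[C:2]1N(C=CN1C(C)C)C(C)C>>[Cu:6](<-[C:2]1N(C=CN1C(C)C)C(C)C)[C@H:5]([CH2:7][B:4]1[O:3]C(C)(C)C(C)(C)O1)C[NH:1]C(N1N=C(C[C@@H]1c1ccc(F)cc1)c1ccccc1)=S`

B: As drawn, C7-B4 forms while Cu6-B4 and Cu6-C7 break.

A: What kind of step is that?

B: The step is the shift of a boryl group from copper to the end carbon of a bound alkene.

A: What sits on the metal at the outset?

B: At the start Cu6 bears a diisopropyl imidazolylidene carbene. Beside the carbene, Cu6 holds the boryl group through B4, and that boron sits in a pinacol ester ring with O3 as one of its oxygens. Cu6 also holds the alkene C5-C7 side-on. C5 carries a methylene group leading to a thiourea, whose nitrogen bears H1 and whose far side ends in a pyrazoline ring with phenyl and fluorophenyl groups.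

A: What does the drawing leave open? Does the boron have another carbon to go to?

B: The drawing fixed the direction of addition, the calculation did not choose it, and the direction with Cu6 on C7 is not told here. No other reactive group of the molecule was tested.

A: Does the account cover the whole cycle?

B: This is one step of the cycle, from a complex taken as already formed.

A: And the electrons?

B: The complex was computed as a singlet at all three points.

A: What lies behind the figures to come?

B: A neural network potential named OrbMol v2 yielded both energies and geometries; OrbMol v2 aims to copy ωB97M-V/def2-TZVPD, and a small network trained at this level on similar steps corrected energies and geometries alike.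

A: Take the three points in turn. What happens to the bond from the metal to boron?

B: Cu6-B4 is 2.05 Å in the starting form and 2.06 Å at the top of the barrier.

A: And the metal and the end carbon?

B: Cu6-C7 is 2.02 Å in the starting form, 1.98 Å at the top of the barrier and 2.97 Å in the final form.

A: What about the new bond?

B: C7-B4 is 1.56 Å in the final form. No length is given for C7-B4 at the transition state, where the method is less sure.

A: What becomes of the alkene?

B: C5-C7 runs from 1.39 Å through 1.47 Å at the top of the barrier to 1.55 Å. In the starting form Cu6-C5 is 2.12 Å, at the top of the barrier 2.03 Å, in the final form 1.96 Å.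

A: Does the carbene take part?

B: At the top of the barrier Cu6-C2 is 1.92 Å; it is 1.99 Å in the starting form and 1.94 Å in the final form.

A: What does the thiourea hydrogen do on the way?

B: H1···O3 passes from 3.4 Å in the starting form to 3.1 Å at the top of the barrier and to 2.2 Å in the final form.

A: What about the energies?

B: The measure is gas-phase electronic energy, from the starting minimum. The step has an activation barrier of 7.2 kcal/mol. A single initial conformer stands behind the barrier. The step ends 31.9 kcal/mol below its start. The final form has a return barrier of 39.1 kcal/mol.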